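Start with the drawing: `N#C[C:8]1=[CH:4]CC[CH:5]=[CH:1]1.COC(=O)[C:6]#[C:3]C(F)(F)F>>COC(=O)[C:6]1=[C:3](C(F)(F)F)[C@H:5]2CC[C@@H:4]1[C:8](C#N)=[CH:1]2`. The cyano group sits on C8, one of the two inner carbons of the ring diene, and C8 is bonded directly to C4. The other inner carbon, C1, carries a hydrogen and is bonded to C5. C4 and C5 are the ends of the diene, each with a hydrogen, and two methylene carbons link them on the far side of the six-membered ring. On the alkyne, C6 bears the ester group and C3 bears the trifluoromethyl group. Reading across the arrow, C4-C6 and C5-C3 form, C8-C1 rises to a double bond, and C4-C8 and C1-C5 drop to single bonds. C6-C3 goes from a triple bond to a double bond.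

As drawn, from left to right, this step is a Diels-Alder reaction with an alkyne as the dienophile.

Turning an acyl group about its bond to the alkyne carbon can give more than one saddle point, and this record holds one, so its barrier is not shown to be the lowest; in a check of twelve reactions of ester and ketone alkynes (b3lyp-d3bj with def2-svp, three starts each, one group turned) two or three were found, the next about as high as the lowest on ten.

The forecaster reasoned that the six-membered ring would hold the diene in the shape it needs, and that no penalty for reaching that shape should be paid. The forecaster judged the alkyne to be strongly electron-poor, with the ester group and the trifluoromethyl group on it. It reasoned that the cyano group on C8 would drain electron density from the diene. The orbital match between two electron-poor partners should be mediocre, and the barrier should sit somewhat above that of an unsubstituted cyclohexadiene with this alkyne. For the energy of the whole step, the forecaster reasoned that an alkyne pi bond and a diene pi bond would become two new carbon-carbon single bonds, and that two alkenes would remain in the product. The bridged frame and the tetrasubstituted alkene should each cost some energy, and the step should still run strongly downhill.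

Now the calculation. Energies are given in electronic energy at ωB97M-V/def2-TZVP//B3LYP-D3(BJ)/def2-SVP in the gas phase and a barrier is counted from the separated molecules, unless something else is named. For this saddle point it gives a barrier that comes to 12.5 kcal/mol above the separated molecules, in electronic energy at ωB97M-V/def2-TZVP//B3LYP-D3(BJ)/def2-SVP in the gas phase. The blind forecast of 25.0 kcal/mol for the barrier in electronic energy above the separated molecules at ωB97M-V/def2-TZVP//B3LYP-D3(BJ)/def2-SVP in the gas phase lies 12.5 kcal/mol over the calculated value.

The structures can stay put while the method changes. With the saddle point and the minima on both sides kept as optimised at B3LYP-D3(BJ)/def2-SVP, the barrier in electronic energy above the separated molecules in the gas phase comes to 5.9 kcal/mol at B3LYP-D3(BJ)/def2-SVP, 17.0 kcal/mol at B3LYP/6-31G(d), 8.1 kcal/mol at PBE0-D3(BJ)/def2-TZVP, 12.9 kcal/mol at ωB97X-D/6-311+G(d,p) and 12.5 kcal/mol at ωB97M-V/def2-TZVP. Three of these methods can be set against the method that made the geometries. For the first of them, with B3LYP-D3(BJ)/def2-SVP as the reference, B3LYP/6-31G(d)//B3LYP-D3(BJ)/def2-SVP gives a barrier, counted from the separated molecules, that is 11.1 kcal/mol higher, in electronic energy in the gas phase. For the second, with B3LYP-D3(BJ)/def2-SVP as the reference, PBE0-D3(BJ)/def2-TZVP//B3LYP-D3(BJ)/def2-SVP gives a barrier, counted from the separated molecules, that is 2.2 kcal/mol higher, in electronic energy in the gas phase. And for the third, with B3LYP-D3(BJ)/def2-SVP as the reference, ωB97X-D/6-311+G(d,p)//B3LYP-D3(BJ)/def2-SVP gives a barrier, counted from the separated molecules, that is 7.0 kcal/mol higher, in electronic energy in the gas phase.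

Last comes the surrounding medium, with two solvents and two models of each. For one solvent, the barrier, counted from the separated molecules, moves by 0.3 kcal/mol on the way from the gas phase into a conductor-like polarizable continuum model of acetonitrile, at B3LYP-D3(BJ)/def2-SVP, in electronic energy: the two values count as about the same. In its second model, the barrier, counted from the separated molecules, moves by 0.7 kcal/mol on the way from the gas phase into the SMD (solvation model based on density) continuum model of acetonitrile, at B3LYP-D3(BJ)/def2-SVP, in electronic energy: the two values count as about the same. For the other solvent, the barrier, counted from the separated molecules, moves by 0.1 kcal/mol on the way from the gas phase into a conductor-like polarizable continuum model of toluene, at B3LYP-D3(BJ)/def2-SVP, in electronic energy: the two values count as about the same. In its second model, the barrier, counted from the separated molecules, rises by 1.4 kcal/mol on the way from the gas phase into the SMD (solvation model based on density) continuum model of toluene, at B3LYP-D3(BJ)/def2-SVP, in electronic energy.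

Where does the step lead? The path ends with a reaction energy of -52.8 kcal/mol between the minima at the two ends of the path, in electronic energy at ωB97M-V/def2-TZVP//B3LYP-D3(BJ)/def2-SVP in the gas phase. The same path carries a reaction energy of -50.2 kcal/mol between the minima at the two ends of the path, in electronic energy at B3LYP-D3(BJ)/def2-SVP in the gas phase. The two sides show a reaction energy of -62.6 kcal/mol between the separate, relaxed molecules of the two sides, in electronic energy at ωB97M-V/def2-TZVP//B3LYP-D3(BJ)/def2-SVP in the gas phase. The blind forecast of -44.0 kcal/mol for the reaction energy in electronic energy between the separate, relaxed molecules of the two sides at ωB97M-V/def2-TZVP//B3LYP-D3(BJ)/def2-SVP in the gas phase lies 18.6 kcal/mol over the calculated value.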